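A dipole meets an alkene. The forecaster thought at once of a cycloaddition that closes a five-membered ring. I keep that thought and go through the rest of its reasoning before I touch any number.

The forecaster reasoned that the ring closure would release a great deal of energy. It reasoned that a transition state on such a path should come early. The forecaster expected both new bonds to be long at the saddle point. It thought the carbon-carbon contact would be the tighter of the two. The forecaster argued that the phenyl group should help that contact along. It reasoned that the oxygen would approach a carbon carrying two methyl groups, and that this approach should be delayed. The oxygen contact was therefore expected to be the longer one. On the barrier, the forecaster assumed a usual range for additions of this family. It judged that the chlorine might help a little, and it thought the two methyl groups would cost something. The guessed barrier should thus sit somewhat above the middle of that range.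

Now I read the structures myself. I write the whole change down as `Cl[C:4]#[N+:8][O-:2].C[C:9](C)=[CH:5]c1ccccc1>>C[C:9]1(C)[O:2][N:8]=[C:4](Cl)[C@@H:5]1c1ccccc1`. To fix names, partner A is `[O-:2][N+:8]#[C:4]Cl`, which bears O2, C4 and N8, and partner B is `C[C:9](C)=[CH:5]c1ccccc1`, which bears C5 and C9. C4 carries the chlorine. C5 carries the phenyl group and one hydrogen. C9 carries the two methyl groups. C4-C5 forms. O2-C9 forms. That closes the ring O2, N8, C4, C5, C9 in the product `C[C:9]1(C)[O:2][N:8]=[C:4](Cl)[C@@H:5]1c1ccccc1`. C4-N8 drops to a double bond. C5-C9 drops to a single bond.

How does the path run? In the calculation, the path runs in one stage. The reacting atoms form a ring of five at the saddle point, and the vibration there has a single imaginary frequency of 369i cm-1.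

I go to the geometry next, bond by bond. The optimised saddle point has C4-C5 measuring 2.27 Å at the transition state. On that distance, the forecast of 2.18 Å for C4-C5 was 0.09 Å too short, which counts as a hit. The other contact comes out as O2-C9 measuring 2.47 Å. The forecast of 2.50 Å for O2-C9 was 0.03 Å too long, which counts as a hit. For scale, the finished ring has C4-C5 measuring 1.51 Å at the product end of the path and O2-C9 measuring 1.47 Å.

How far have the bonds come? I need a convention here: by bond order is meant the Wiberg bond order in the IAO basis, by charge the IAO charge, at B3LYP-D3(BJ)/def2-SVP. With that settled, C4-C5 stands at 24% of its change in bond order at the transition state, and O2-C9 stands at 18% of its change in bond order. I also note that the two forming bonds have made 21% of their change in bond order on average. Where the saddle point lies on the path is now the question, and the blind forecast that the transition state would be early holds: the transition state is early.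

Energy is what remains. One convention again: unless something else is named, an energy here is an electronic energy at ωB97M-V/def2-TZVP on geometries from B3LYP-D3(BJ)/def2-SVP in the gas phase, and a barrier is counted from the separated molecules. The overall change computes to a reaction energy of -63.7 kcal/mol in electronic energy between the separate, relaxed molecules of the two sides at ωB97M-V/def2-TZVP//B3LYP-D3(BJ)/def2-SVP in the gas phase. The geometry level itself yields a 3.1 kcal/mol barrier in electronic energy above the separated molecules at B3LYP-D3(BJ)/def2-SVP in the gas phase. The climb I care about is an 8.1 kcal/mol barrier in electronic energy above the separated molecules at ωB97M-V/def2-TZVP//B3LYP-D3(BJ)/def2-SVP in the gas phase. Against that number, the blind forecast of 13.0 kcal/mol for the barrier in electronic energy above the separated molecules at ωB97M-V/def2-TZVP//B3LYP-D3(BJ)/def2-SVP in the gas phase was 4.9 kcal/mol too high.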